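The ring of atoms in which the bonds change can be traced on the labelled reaction, `Cl/[CH:1]=[CH:8]\[CH:7]=[CH2:9].FC(F)[CH:5]=[O:4]>>FC(F)[C@@H:5]1[CH2:9][CH:7]=[CH:8][C@@H:1](Cl)[O:4]1`, and at the saddle point it holds six atoms: C1, C8, C7, C9, C5 and O4. On the left stand two molecules. In the four-carbon chain, C1 carries the chlorine atom and C9 is the methylene end; double bonds are drawn at C8-C1 and C9-C7, with C7-C8 drawn single between them. In the partner, C5 carries the difluoromethyl group and a double bond to O4.

The step drawn here, read from left to right, is a hetero-Diels-Alder reaction of a diene with a heterodienophile. Reading across to the right-hand side, C9-C5 forms and C1-O4 closes the ring. C7-C8 rises to a double bond, while C9-C7, C8-C1 and C5-O4 each drop to a single bond. The drawn product is a six-membered ring containing oxygen, with chlorine on C1 and the difluoromethyl group on C5. The transition state is endo, with the difluoromethyl group as the reference group.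

The saddle point and the minima on both sides were optimised at B3LYP-D3(BJ)/def2-SVP, and every other level named here is a single point on those geometries. How high does this saddle point stand above the separated molecules at that level? What becomes of the number when the functional, the basis set or both are exchanged? Unless something else is named, an energy here is an electronic energy at B3LYP-D3(BJ)/def2-SVP in the gas phase and a barrier is counted from the separated molecules.

The shifts come first, one level at a time. In electronic energy in the gas phase, the change from B3LYP-D3(BJ)/def2-SVP to B3LYP/6-31G(d)//B3LYP-D3(BJ)/def2-SVP raises the barrier, counted from the separated molecules, by 8.3 kcal/mol. A second functional enters with the next level, on the basis set of the geometry's own level. In electronic energy in the gas phase, the change from B3LYP-D3(BJ)/def2-SVP to ωB97X-D/def2-SVP//B3LYP-D3(BJ)/def2-SVP raises the barrier, counted from the separated molecules, by 4.5 kcal/mol. That second functional then appears with a different basis set. In electronic energy in the gas phase, the change from B3LYP-D3(BJ)/def2-SVP to ωB97X-D/6-311+G(d,p)//B3LYP-D3(BJ)/def2-SVP raises the barrier, counted from the separated molecules, by 7.4 kcal/mol.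

Now the barriers themselves, in the same order, opening with the level of the optimisation. The calculation gives the saddle point a barrier of 17.9 kcal/mol above the separated molecules, in electronic energy at B3LYP-D3(BJ)/def2-SVP in the gas phase. The first single point assigns the step a barrier of 26.2 kcal/mol above the separated molecules, in electronic energy at B3LYP/6-31G(d)//B3LYP-D3(BJ)/def2-SVP in the gas phase. With the second functional, the step shows a barrier of 22.4 kcal/mol above the separated molecules, in electronic energy at ωB97X-D/def2-SVP//B3LYP-D3(BJ)/def2-SVP in the gas phase. The remaining level yields a barrier of 25.3 kcal/mol above the separated molecules, in electronic energy at ωB97X-D/6-311+G(d,p)//B3LYP-D3(BJ)/def2-SVP in the gas phase.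

There remains the far end of the path: where does the product lie relative to the two starting molecules at each of these levels? Taken in the same order, the step as drawn comes with a reaction energy that comes to -38.5 kcal/mol between the separate, relaxed molecules of the two sides, in electronic energy at B3LYP-D3(BJ)/def2-SVP in the gas phase. The next entry is a reaction energy that comes to -32.9 kcal/mol between the separate, relaxed molecules of the two sides, in electronic energy at B3LYP/6-31G(d)//B3LYP-D3(BJ)/def2-SVP in the gas phase. For the second functional, the calculation has a reaction energy that comes to -43.5 kcal/mol between the separate, relaxed molecules of the two sides, in electronic energy at ωB97X-D/def2-SVP//B3LYP-D3(BJ)/def2-SVP in the gas phase. The last of the four is a reaction energy that comes to -38.3 kcal/mol between the separate, relaxed molecules of the two sides, in electronic energy at ωB97X-D/6-311+G(d,p)//B3LYP-D3(BJ)/def2-SVP in the gas phase.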